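I start with what is drawn. The whole step for one member is `COC(=O)C[N+:9](=[CH2:8])[O-:7].CNC(=O)[CH:5]=[CH2:1]>>CNC(=O)[C@@H:5]1[O:7][N:9](CC(=O)OC)[CH2:8][CH2:1]1`. The dipole is `COC(=O)C[N+:9](=[CH2:8])[O-:7]`: O7 and C8 are its two ends and N9 is its middle atom, and N9 carries a methylene bearing a methyl ester. The alkene `CNC(=O)[CH:5]=[CH2:1]` has a bare methylene end at C1, and the methylcarbamoyl group sits on C5. The other member swaps that group for cyclopropyl: its alkene is `C1CC1[CH:5]=[CH2:1]`, and the dipole stays. Two bonds form, C8-C1 and O7-C5, and the reacting atoms make a ring of five. The one change sits right on C5, an atom that gains a bond. I commit to that as the place to watch.

The forecaster reasoned that the dipole's filled orbital would donate into the alkene's empty orbital. It reasoned that the methylcarbamoyl group would withdraw density from the alkene and would lower that empty orbital. The forecaster thought the cyclopropyl group would do little for the empty orbital. The forecaster expected the amide to be a weak acceptor. It expected that weakness to offset part of the advantage. The forecaster concluded that the methylcarbamoyl member would have the lower barrier. The forecaster also judged how wide the gap should be.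

Now the energies. The setting, unless another is named: electronic energy, ωB97M-V/def2-TZVP//B3LYP-D3(BJ)/def2-SVP, the gas phase, with a barrier measured from the separated molecules. The members are compared by their endo transition states, and the exo ones are left out. The blind forecast that the methylcarbamoyl member would have the lower barrier holds: the barrier in electronic energy above the separated molecules at ωB97M-V/def2-TZVP//B3LYP-D3(BJ)/def2-SVP in the gas phase for the methylcarbamoyl member, 4.2 kcal/mol, is lower than that for the cyclopropyl member, 12.1 kcal/mol. The blind forecast of 2.5 kcal/mol for the gap by which the methylcarbamoyl member would lie below the other, both barriers taken in electronic energy above the separated molecules at ωB97M-V/def2-TZVP//B3LYP-D3(BJ)/def2-SVP in the gas phase, came out 5.4 kcal/mol too small. The barrier in electronic energy above the separated molecules at ωB97M-V/def2-TZVP//B3LYP-D3(BJ)/def2-SVP in the gas phase of the methylcarbamoyl member lies 7.9 kcal/mol below that of the cyclopropyl member.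

I go to the transition states now. The charges are IAO charges and the bond orders are of Wiberg's kind, in the IAO basis, at B3LYP-D3(BJ)/def2-SVP. The transition state is early in both members. The group stands on C5. The next bond I ask about is O7-C5, which closes on that atom. The two members are about the same in the O7-C5 distance and the charge on C8, all at the transition state. I move to the other new bond, C8-C1, at the methylene end. C8-C1 at the transition state of the methylcarbamoyl member, 2.04 Å, is shorter than that bond at the transition state of the cyclopropyl member, 2.13 Å. Inside the methylcarbamoyl member, C8-C1 is further along than O7-C5 at the transition state of the methylcarbamoyl member.

The alkene carbons carry charge as well. I take C5, the atom with the group. The charge on C5 at the transition state of the methylcarbamoyl member, -0.15 e, is more negative than that at the transition state of the cyclopropyl member, -0.07 e. Then C1. The charge on C1 at the transition state of the methylcarbamoyl member, -0.27 e, is more positive than that at the transition state of the cyclopropyl member, -0.32 e.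

Where does the step end? The reaction energy in electronic energy between the separate, relaxed molecules of the two sides at ωB97M-V/def2-TZVP//B3LYP-D3(BJ)/def2-SVP in the gas phase for the methylcarbamoyl member, -41.6 kcal/mol, is lower than that for the cyclopropyl member, -38.1 kcal/mol. I also check the level used for the geometries. The barrier in electronic energy above the separated molecules at B3LYP-D3(BJ)/def2-SVP in the gas phase for the cyclopropyl member, 5.3 kcal/mol, is higher than that for the methylcarbamoyl member, -3.6 kcal/mol.

Now O7, the dipole end bound for C5. The charge on O7 at the transition state of the methylcarbamoyl member, -0.42 e, is more positive than that at the transition state of the cyclopropyl member, -0.47 e. Does the charge on O7 at the transition state go along with the barrier in this pair?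

In this pair the lower barrier in electronic energy above the separated molecules at ωB97M-V/def2-TZVP//B3LYP-D3(BJ)/def2-SVP in the gas phase goes with the less negative charge on O7 at the transition state.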